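On the left of `Br[C:3]1=[CH:5][CH2:9][S:8][CH:4]=[CH:1]1>>Br/[C:3]([CH:5]=[CH2:9])=[CH:1]/[CH:4]=[S:8]` the ring holds six atoms, one sulfur and five carbons. C9 is the saturated ring carbon: it carries two hydrogens and has S8 and C5 as neighbours. The other neighbour of S8 is C4, which carries one hydrogen. The bromine sits on C3, and C3 is bonded to C5 and C1, so the halogen stands on neither end of the bond that has to go.

Now read across to the right-hand side, where the ring is gone and a chain lies open. S8-C9 breaks. One bond breaks and none forms. S8-C4 rises to a double bond, and that gives the thiocarbonyl end of the chain. C9-C5 rises to a double bond, and that gives the methylene end. C3-C1 rises to a double bond as well. C5-C3 drops to a single bond, and C1-C4 drops to a single bond. The bromine stays on C3 throughout.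

The step drawn here, read from left to right, is a six-electron ring opening of a 2H-thiopyran, in which the bond from sulfur to the saturated ring carbon breaks, to an open-chain thiocarbonyl compound with a cis middle double bond.

Anyone planning to make or keep this ring has a few plain questions. How high is the barrier to opening it? Where does the open chain lie in energy against the ring? And how far do those two numbers differ from one level of theory to the next?

The saddle point and the minima on both sides were optimised at B3LYP-D3(BJ)/def2-SVP, and each of the other levels is a single point on those geometries. Energies are given in electronic energy at B3LYP-D3(BJ)/def2-SVP in the gas phase and a barrier is counted from the reactant at its lowest located minimum, unless something else is named. For the climb out of the ring, the calculation gives a 22.5 kcal/mol barrier above the reactant at its lowest located minimum, in electronic energy at B3LYP-D3(BJ)/def2-SVP in the gas phase. The two ends of the step are separated by a 13.5 kcal/mol reaction energy between the reactant and the product, each at its lowest located minimum, in electronic energy at B3LYP-D3(BJ)/def2-SVP in the gas phase.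

Next comes the level that keeps this functional and swaps the basis set. There the ring faces a 22.2 kcal/mol barrier above the reactant at its lowest located minimum, in electronic energy at B3LYP-D3(BJ)/6-31G(d)//B3LYP-D3(BJ)/def2-SVP in the gas phase. The two ends of the step come out with a 13.0 kcal/mol reaction energy between the reactant and the product, each at its lowest located minimum, in electronic energy at B3LYP-D3(BJ)/6-31G(d)//B3LYP-D3(BJ)/def2-SVP in the gas phase. From B3LYP-D3(BJ)/def2-SVP to B3LYP-D3(BJ)/6-31G(d)//B3LYP-D3(BJ)/def2-SVP the barrier, counted from the reactant at its lowest located minimum, moves by 0.3 kcal/mol: the two values count as about the same; both barriers are in electronic energy in the gas phase.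

The remaining three levels share one basis set, each with a functional of its own, and I take them in turn. The opening of the ring carries a 28.2 kcal/mol barrier above the reactant at its lowest located minimum, in electronic energy at PBE0-D3(BJ)/def2-TZVP//B3LYP-D3(BJ)/def2-SVP in the gas phase. Its two ends stand at a 19.3 kcal/mol reaction energy between the reactant and the product, each at its lowest located minimum, in electronic energy at PBE0-D3(BJ)/def2-TZVP//B3LYP-D3(BJ)/def2-SVP in the gas phase. From B3LYP-D3(BJ)/def2-SVP to PBE0-D3(BJ)/def2-TZVP//B3LYP-D3(BJ)/def2-SVP the barrier, counted from the reactant at its lowest located minimum, rises by 5.7 kcal/mol; both barriers are in electronic energy in the gas phase.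

The next level assigns the ring a 29.6 kcal/mol barrier above the reactant at its lowest located minimum, in electronic energy at M06-2X/def2-TZVP//B3LYP-D3(BJ)/def2-SVP in the gas phase. For the open chain it has a 17.7 kcal/mol reaction energy between the reactant and the product, each at its lowest located minimum, in electronic energy at M06-2X/def2-TZVP//B3LYP-D3(BJ)/def2-SVP in the gas phase. From B3LYP-D3(BJ)/def2-SVP to M06-2X/def2-TZVP//B3LYP-D3(BJ)/def2-SVP the barrier, counted from the reactant at its lowest located minimum, rises by 7.1 kcal/mol; both barriers are in electronic energy in the gas phase.

The last of the three assigns the ring a 30.0 kcal/mol barrier above the reactant at its lowest located minimum, in electronic energy at ωB97X-D/def2-TZVP//B3LYP-D3(BJ)/def2-SVP in the gas phase. For the open chain it has an 18.3 kcal/mol reaction energy between the reactant and the product, each at its lowest located minimum, in electronic energy at ωB97X-D/def2-TZVP//B3LYP-D3(BJ)/def2-SVP in the gas phase. From B3LYP-D3(BJ)/def2-SVP to ωB97X-D/def2-TZVP//B3LYP-D3(BJ)/def2-SVP the barrier, counted from the reactant at its lowest located minimum, rises by 7.5 kcal/mol; both barriers are in electronic energy in the gas phase.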